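`COC(=O)Oc1ccc([C:3]#[N+:8][S-:9])cc1.Cl[C:7]#[CH:5]`

Question: what does bromine in place of chlorine on the alkyne carbon C7 do to the barrier and to the transition state of the addition of an aryl nitrile sulfide to a terminal haloalkyne?

The nitrile sulfide `COC(=O)Oc1ccc([C:3]#[N+:8][S-:9])cc1` carries an aryl ring on C3, with a methyl carbonate group para to C3 on that ring, and its reacting atoms are C3, N8 and S9. The alkyne partner is `[CH:5]#[C:7]Cl` in the chloro member and `[CH:5]#[C:7]Br` in the bromo member: C5 carries hydrogen in both, and C7 carries the halogen. Two bonds form, C3-C7 and S9-C5, and they close a ring of C3, N8, S9, C5 and C7. The one change sits directly on an atom that gains a bond, C7, and its neighbour C5 gains the other new bond.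

The forecaster reasoned that bromine would pull on the alkyne a little less than chlorine through its inductive effect. It argued that the larger, more polarizable halogen would stabilise the developing charge at C7 better and would let the alkyne distort more easily. The forecaster expected polarizability and easier distortion to carry the comparison, and it guessed that the bromo member would have the lower barrier. The forecaster thought a halogen on the alkyne a mild perturbation, and it guessed a gap between the two barriers to match.

The level is ωB97M-V/def2-TZVP//B3LYP-D3(BJ)/def2-SVP in the gas phase and the energies are given in electronic energy, unless something else is named; a barrier is counted from the separated molecules. As to the order of the two barriers, the blind forecast that the bromo member would have the lower barrier holds: the barrier in electronic energy above the separated molecules at ωB97M-V/def2-TZVP//B3LYP-D3(BJ)/def2-SVP in the gas phase for the chloro member, 12.3 kcal/mol, is higher than that for the bromo member, 11.2 kcal/mol. The blind forecast of 1.2 kcal/mol for the gap by which the bromo member would lie below the other, both barriers taken in electronic energy above the separated molecules at ωB97M-V/def2-TZVP//B3LYP-D3(BJ)/def2-SVP in the gas phase, came out 0.1 kcal/mol too large, which counts as a hit. For the swap of halogen on C7, the barrier in electronic energy above the separated molecules at ωB97M-V/def2-TZVP//B3LYP-D3(BJ)/def2-SVP in the gas phase of the bromo member lies 1.1 kcal/mol below that of the chloro member.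

The transition states come next. By bond order is meant the Wiberg bond order in the IAO basis, at B3LYP-D3(BJ)/def2-SVP. The halogen stands on C7. The bond to ask about now is C3-C7, with S9-C5 beside it as the other new bond. Within one member the two can be set against each other: at the transition state of the chloro member, S9-C5 and C3-C7 are about equally far along. Turning to bromine on C7, at the transition state of the bromo member, S9-C5 and C3-C7 are about equally far along. Across the pair, the two members are about the same in the C3-C7 distance, the S9-C5 distance, the mean share of their change in bond order that the two forming bonds have made and the synchronicity, all at the transition state. As for the place of the saddle point on the path, the transition state is early in both members.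

At the end of the path, with the ring closed, the calculation has this: the reaction energy in electronic energy between the separate, relaxed molecules of the two sides at ωB97M-V/def2-TZVP//B3LYP-D3(BJ)/def2-SVP in the gas phase for the chloro member, -90.5 kcal/mol, and that for the bromo member, -90.6 kcal/mol, are about the same. Finally, from the same optimised structures, the barrier in electronic energy above the separated molecules at B3LYP-D3(BJ)/def2-SVP in the gas phase for the chloro member, 8.4 kcal/mol, and that for the bromo member, 7.6 kcal/mol, are about the same.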